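Trust the drawing for what it shows and for nothing else. At the reactant end of the path, where no bond has started to change, two separate molecules stand on the left of this arrow: `C[CH:8]=[N+:4]=[N-:2].CS[C:1]1=[CH:6]C(=O)C=CC1=O>>CS[C@@:1]12C(=O)C=CC(=O)[C@@H:6]1[N:2]=[N:4][C@@H:8]2C`.

The first is `C[CH:8]=[N+:4]=[N-:2]`. Its C8 carries a methyl group and one hydrogen and is double-bonded to N4, which bears a formal positive charge; N4 is double-bonded in turn to N2, which bears a formal negative charge. The second is `CS[C:1]1=[CH:6]C(=O)C=CC1=O`, a six-membered ring with two carbonyl groups. In that ring C1 carries a sulfur atom with a methyl group on it, C6 carries one hydrogen, and the two are joined by a double bond.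

The step drawn here, read from left to right, is a 1,3-dipolar cycloaddition of a diazo compound to an alkene.

Now read the right side of the arrow. Two bonds form, C8-C1 and N2-C6. C8-N4 drops to a single bond, and C1-C6 drops to a single bond. C1, C6, N2, N4 and C8 make up a new five-membered ring, which shares C1-C6 with the old six-membered one. N2 and N4 are joined by a double bond there, and neither nitrogen bears a formal charge.

The drawing fixes the two ends of the path. Everything between them has to come from the calculation, and two conventions must be on the table before any of it counts. The charges are IAO charges and the bond orders are of Wiberg's kind, in the IAO basis. The setting, unless another is named: electronic energy, B3LYP-D3(BJ)/def2-SVP, the gas phase, with a barrier measured from the complex of the two partners. Along the path the bonds change in one stage.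

Where on the path, then, does the transition state lie? The transition state is reached at 50% of the stretch of the path in which the bonds change. And what separates C8 from C1, and N2 from C6, at that place? At 50% of the stretch of the path in which the bonds change, the electronic energy at B3LYP-D3(BJ)/def2-SVP in the gas phase is 14.8 kcal/mol above the complex of the two partners, with C8-C1 at 2.18 Å (bond order 0.38), N2-C6 at 2.22 Å (0.32).

How high does that pass stand? The calculation finds a 14.8 kcal/mol barrier in electronic energy above the complex of the two partners at B3LYP-D3(BJ)/def2-SVP in the gas phase. Beside it stands a 13.2 kcal/mol barrier in electronic energy above the complex of the two partners at ωB97M-V/def2-TZVP//B3LYP-D3(BJ)/def2-SVP in the gas phase.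

How far has the pair of forming bonds come at the transition state? At the transition state the two forming bonds stand, on average, at 37% of their change in bond order; under 40% counts as early and over 60% as late, so it is early; the per cent of the stretch measures something else, the place on the way.

And further on, what has become of C8-C1 and N2-C6? At 99% of the stretch of the path in which the bonds change, the electronic energy at B3LYP-D3(BJ)/def2-SVP in the gas phase is 8.3 kcal/mol below the complex of the two partners, with C8-C1 at 1.61 Å (bond order 0.90), N2-C6 at 1.62 Å (0.87). The point at 99% of that stretch is not the path's end: its energy stands 4.0 kcal/mol above the minimum at the product end of the path. The step carries a -12.3 kcal/mol reaction energy in electronic energy between the minima at the two ends of the path at B3LYP-D3(BJ)/def2-SVP in the gas phase. On the same geometries the more reliable ωB97M-V/def2-TZVP gives this step a reaction energy of -24.2 kcal/mol.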